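On the left of `O=[C:3]1[CH2:7][C@:2](c2ccccc2)(C2CC2)[O:9]1>>O=[C:3]=[O:9].c1ccc([C:2](C2CC2)=[CH2:7])cc1`, C2 carries a phenyl ring and a cyclopropyl ring, C7 is a methylene group, and C3 is a carbonyl carbon. The step drawn here, read from left to right, is a loss of carbon dioxide from a beta-lactone ([2+2] cycloreversion to an alkene).

What is the reactant? It is a single molecule with a four-membered ring of C3, C7, C2 and O9, closed as a cyclic ester in which O9 links C2 to C3. C2 has four different neighbours and is drawn with a defined configuration.

What stands on the right? There are two separate molecules. One is carbon dioxide, built from C3, O9 and the carbonyl oxygen. The other is an alkene whose two double-bonded carbons are C2 and C7; C7 is now a methylene end, and C2 has three neighbours and is no longer a stereocentre.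

Which bonds are gone? C7-C3 breaks and C2-O9 breaks, and with these two bonds the ring is gone.

Which bonds are new? No bond joins two atoms that were apart on the left. Between atoms already bonded, C7-C2 rises to a double bond and O9-C3 rises to a double bond. C3 ends with two double bonds to oxygen.

The energies are electronic, in the gas phase; a reaction energy is the difference between the separate, relaxed molecules of the two sides; one set of geometries, optimised at B3LYP-D3(BJ)/def2-SVP, serves both levels. The reaction energy of this step is -12.2 kcal/mol at B3LYP/def2-SVP, -7.9 kcal/mol at B3LYP-D3(BJ)/def2-SVP; the shift is +4.3 kcal/mol. For this class (172 counted steps), the shift has a median of +4.2 kcal/mol, eight of ten from +3.4 kcal/mol to +4.8 kcal/mol; this step, one of those counted, lies inside that span. For a further step of this class, add 4.2 kcal/mol to the value at B3LYP/def2-SVP, and the result estimates that step's reaction energy at B3LYP-D3(BJ)/def2-SVP; 0.8 kcal/mol is the margin, as far as that span reaches from the median; it is the shift's spread that the margin measures: how near either level comes to the true value is another matter. For this step the rule yields -12.2 kcal/mol plus 4.2 kcal/mol, that is -8.0 kcal/mol, where B3LYP-D3(BJ)/def2-SVP gives -7.9 kcal/mol; the difference, 0.1 kcal/mol, is inside the margin.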